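`C/[CH:7]=[C:5](/N)[N:9](C)[C:6](=O)O`

The forecaster thought first of a carboxyl carbon handed from nitrogen to carbon. The forecaster pictured C6 bridging N9 and C7 inside a small ring.

For my own reference, here is what the drawn structures say. The reactant is `C/[CH:7]=[C:5](/N)[N:9](C)[C:6](=O)O` and the product is `C[C@H:7]([C:6](=O)O)/[C:5](N)=[N:9]\C`. In the reactant C6, the carbon of the carboxylic acid group, is bonded to N9, which also carries a methyl group and is bonded to C5. C5 holds an amino group and is double-bonded to C7. In the product C6 is bonded to C7. Between the two pictures C6-C7 forms and N9-C6 breaks. N9-C5 rises to a double bond, and C5-C7 drops to a single bond. The reacting atoms C6, N9, C5 and C7 make a ring of four atoms at the saddle point.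

Now the reasoning behind the guesses. The forecaster reasoned that C7 should be nucleophilic, since the two nitrogen groups on C5 would push electron density onto it. It reasoned that C6 should be electrophilic, so that the new bond would carry charge-transfer character. The forecaster thought the four-membered arrangement would be costly, with C6 expected to be partly bonded to two atoms at once. The forecaster argued that the nitrogen lone pair should be delocalised into the carbonyl group, so that N9-C6 would be a strong bond in the reactant. Giving up that conjugation was expected to be the main cost. The barrier guess was therefore expected to reflect that cost, softened in the forecaster's view by the character it assigned to C7. For the geometry, the forecaster pictured N9-C6 as clearly stretched, and it pictured C6-C7 as still long. The forecaster judged bond breaking and bond making to be comparable in extent, so it guessed a central transition state.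

Geometry comes next. The calculation gives lengths of 2.11 Å for C6-C7 and 1.50 Å for N9-C6 at the transition state. A note on definitions for what comes after the lengths: by bond order is meant the Wiberg bond order in the IAO basis, by charge the IAO charge, at B3LYP-D3(BJ)/def2-SVP on the data set's geometries. At the saddle point the calculation gives a bond order of 0.39 for C6-C7 at the transition state and a bond order of 0.83 for N9-C6. For the two bonds that only change order it gives a bond order of 1.36 for N9-C5 and a bond order of 1.16 for C5-C7. On how far each forming or breaking bond has come: C6-C7 has made 40% of its change in bond order, and N9-C6 has made 26% of its change in bond order. As a single figure, on average the two forming and breaking bonds stand at 33% of their change in bond order. The calculation also gives a synchronicity of 0.79 at the transition state. The charges speak to the polarity question: the calculation finds C6 with a charge of 0.54 e at the transition state, C7 with a charge of -0.34 e and N9 with a charge of -0.16 e.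

Then the energies, with the convention written down so I can find it again: barriers are counted from the reactant as the data set optimised it on its own; unless something else is named they are given in electronic energy, in the gas phase, at B3LYP-D3/TZVP. The energies are the RGD1 data set's own, at B3LYP-D3/TZVP; the set assigned the saddle point to this reaction with a trained classifier and reports no path followed from it at a DFT level; bond orders and charges are ours, at B3LYP-D3(BJ)/def2-SVP on the data set's geometries. For the forward direction the calculation gives a barrier of 46.2 kcal/mol in electronic energy at B3LYP-D3/TZVP in the gas phase (above the reactant as the data set optimised it on its own). Across the step it gives a reaction energy of -5.4 kcal/mol in electronic energy at B3LYP-D3/TZVP in the gas phase (between the molecules of the two sides, each as the data set optimised it on its own). For the way back it gives a reverse barrier of 51.6 kcal/mol in electronic energy at B3LYP-D3/TZVP in the gas phase (above the product as the data set optimised it on its own).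

Now the verdicts, item by item. On the new carbon-carbon bond: the blind forecast of 2.12 Å for C6-C7 at the transition state came out 0.01 Å too long, which counts as a hit. On the nitrogen-carbon bond: the forecast of 1.95 Å for N9-C6 came out 0.45 Å too long. On where the saddle point stands: the blind forecast that the transition state would be central does not hold: the saddle point is early. On the height: the blind forecast of 36.0 kcal/mol for the barrier in electronic energy at B3LYP-D3/TZVP in the gas phase (above the reactant as the data set optimised it on its own) came out 10.2 kcal/mol too low.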